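The forecaster saw the structures, the bonds that change, the level and the medium, and it saw no number of the calculation. The step in question is `COc1cccc([C:1]2=[CH:6][C@H:3](C)[S:4](=O)(=O)[CH2:5]2)c1>>COc1cccc([C:1](/[CH:6]=[CH:3]\C)=[CH2:5])c1.O=[S:4]=O`. The step drawn here, read from left to right, is a cheletropic loss of sulfur dioxide from a 3-sulfolene to a diene. The ring as drawn has five atoms: C1, C6, C3, S4 and C5. C1 carries the methoxyphenyl group and is doubly bonded to C6, C3 carries a methyl group, C5 is a methylene carbon, and S4 carries two oxygens. C3-S4 and C5-S4 are the two bonds that break, and sulfur dioxide leaves with S4. On the right, a diene runs from C5 through C1 and C6 to C3, with the aryl ring on C1.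

From these structures the forecaster reasoned that the two carbon-sulfur bonds would break together. The forecaster argued that both bonds would have to be paid for at the saddle point, while the gain in conjugation and in sulfur dioxide would be there only in part. The forecaster expected the aryl group on C1 to lower the barrier through conjugation with the forming diene. The forecaster reasoned that the methyl group would swing inward on the way to the cis double bond of the diene, and it judged that this should push the barrier up. The forecaster also reasoned that the methyl group on C3 would make C3-S4 weaker than the bond from S4 to the methylene carbon, and it expected C3-S4 to stand clearly longer than C5-S4 at the saddle point. The forecaster pictured a saddle point central on the path, with both carbon-sulfur bonds stretched.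

The calculation takes up these points one at a time, beginning with the height of the climb. Heights here follow one convention: barriers are counted from the reactant at its lowest located minimum; unless something else is named they are given in electronic energy, in the gas phase, at B3LYP-D3(BJ)/def2-TZVP//B3LYP-D3(BJ)/def2-SVP. The computed path has a 28.7 kcal/mol barrier in electronic energy above the reactant at its lowest located minimum at B3LYP-D3(BJ)/def2-TZVP//B3LYP-D3(BJ)/def2-SVP in the gas phase. The blind forecast of 35.0 kcal/mol for the barrier in electronic energy above the reactant at its lowest located minimum at B3LYP-D3(BJ)/def2-TZVP//B3LYP-D3(BJ)/def2-SVP in the gas phase lies 6.3 kcal/mol over the calculated value.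

The path has a single stage, and its summit is a structure with a single imaginary frequency of 300i cm-1. The motion in that mode involves both carbon-sulfur bonds: C3-S4 makes up 48% of the stretching of the two breaking bonds in the imaginary mode, and C5-S4 makes up 52% of the stretching of the two breaking bonds in the imaginary mode.

On the methyl-bearing side, the optimised structures have C3-S4 at 1.85 Å at the reactant end of the path and C3-S4 at 2.52 Å at the transition state. The forecast of 2.45 Å for C3-S4 is 0.07 Å shorter than the calculated value and counts as a hit. For the methylene side, the computed values are C5-S4 at 1.83 Å at the reactant end of the path and C5-S4 at 2.15 Å at the transition state. The forecast of 2.25 Å for C5-S4 is 0.10 Å longer than the calculated value and counts as a hit. Set beside each other, C5-S4 at the transition state, 2.15 Å, is shorter than C3-S4, 2.52 Å.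

The electronic picture needs a measure of its own: the charges are IAO charges and the bond orders are of Wiberg's kind, in the IAO basis, at B3LYP-D3(BJ)/def2-SVP. On S4 the calculation records a charge of 1.90 e on S4 at the reactant end of the path and a charge of 1.49 e on S4 at the transition state. At C3 the values are a charge of -0.28 e on C3 at the reactant end of the path and a charge of -0.12 e on C3 at the transition state. At C5 they are a charge of -0.44 e on C5 at the reactant end of the path and a charge of -0.36 e on C5 at the transition state.

For the breaking bonds, the bond order of C3-S4 at the transition state, 0.25, is smaller than that of C5-S4, 0.45. Along the chain of the diene, the optimised structure has a bond order of 1.42 for C3-C6 at the transition state, a bond order of 1.28 for C1-C5 and a bond order of 1.44 for C6-C1. As for the progress of the two breaking bonds, C3-S4 has covered 67% of the way to its product bond order, and C5-S4 has covered 45% of the way to its product bond order. On average the two breaking bonds stand at 56% of their change in bond order. At the transition state, C5-S4 is less advanced than C3-S4. The blind forecast that the transition state would be central holds: this is a central transition state. With the geometries unchanged, a better level, ωB97M-V/def2-TZVP, gives this step a barrier of 37.9 kcal/mol.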